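`O=[C:4]1[CH2:9][CH:3]=[C:1](C2CC2)[C@@H:5](c2ccccc2)[O:6]1`

Student: How does this six-membered ring give up carbon dioxide, and how high is the climb?

Tutor: Start with the bonds. Two have to break, C9-C4 and C5-O6, and none has to form. Here is the whole reaction with its labels: `O=[C:4]1[CH2:9][CH:3]=[C:1](C2CC2)[C@@H:5](c2ccccc2)[O:6]1>>O=[C:4]=[O:6].c1ccc(/[CH:5]=[C:1](/C2CC2)[CH:3]=[CH2:9])cc1`. Now read the structures from the left. The reactant is `O=[C:4]1[CH2:9][CH:3]=[C:1](C2CC2)[C@@H:5](c2ccccc2)[O:6]1`, a six-membered ring with one oxygen in it. Walk round that ring by its labels: C4 is joined to C9 and to O6, C9 to C3, C3 to C1 by the double bond, C1 to C5, and C5 to O6. C4 also carries the carbonyl oxygen, C1 carries the cyclopropyl group, and C5 carries the phenyl group.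

On the right stand two molecules. Carbon dioxide, `O=[C:4]=[O:6]`, takes C4, O6 and the carbonyl oxygen with it. The other is `[CH2:9]=[CH:3]/[C:1](=[CH:5]\c1ccccc1)C1CC1`, a diene on the chain C5, C1, C3, C9, with the phenyl group still on C5 and the cyclopropyl group still on C1. Read the drawing bond by bond: C9-C3 rises to a double bond, C1-C5 rises to a double bond, O6-C4 rises to a double bond, and C3-C1 drops to a single bond. As drawn, from left to right, this step is a retro-hetero-Diels-Alder loss of carbon dioxide from a 3,6-dihydro-2-pyranone to a diene.

Two matters stay open, the place of the top of the path and the timing of the two breaking bonds. For the walk along the path, energies are given in electronic energy at B3LYP-D3(BJ)/def2-SVP in the gas phase, unless something else is named, and a barrier is counted from the minimum at the reactant end of the path; by bond order is meant the Wiberg bond order in the IAO basis, by charge the IAO charge.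

Watch C9-C4 and C5-O6 on the climb: 25% into the stretch of the path in which the bonds change, the electronic energy at B3LYP-D3(BJ)/def2-SVP in the gas phase stands at 27.9 kcal/mol above the minimum at the reactant end of the path; C9-C4 is 1.55 Å long (bond order 0.91), C5-O6 is 1.90 Å long (0.62). Where does the transition state lie? The transition state comes at 58% of the stretch of the path in which the bonds change, and judged by how far the bond changes have come, the transition state is central. How high does it stand? The calculation gives a barrier of 40.0 kcal/mol in electronic energy above the minimum at the reactant end of the path at B3LYP-D3(BJ)/def2-SVP in the gas phase. Beside it stands a barrier of 48.2 kcal/mol in electronic energy above the minimum at the reactant end of the path at ωB97M-V/def2-TZVP//B3LYP-D3(BJ)/def2-SVP in the gas phase.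

For this step, along the path the bonds change in one stage. Do C9-C4 and C5-O6 change at the same moment, or one after the other? Along the path C9-C4 lags behind C5-O6: C5-O6 reaches half of its change at 40% of the stretch of the path in which the bonds change, and C9-C4 reaches half of its change at 65% of that stretch.

Look again at C9-C4 and C5-O6 on the other side of the barrier: 96% into the stretch of the path in which the bonds change, the electronic energy at B3LYP-D3(BJ)/def2-SVP in the gas phase stands at 22.5 kcal/mol above the minimum at the reactant end of the path; C9-C4 is 2.32 Å long (bond order 0.10), C5-O6 is 2.52 Å long (0.02). The point at 96% of that stretch is not the path's end: its energy stands 21.6 kcal/mol above the minimum at the product end of the path. The step comes out with a 0.9 kcal/mol reaction energy in electronic energy between the minima at the two ends of the path at B3LYP-D3(BJ)/def2-SVP in the gas phase.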